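`C[C:9]1(C)[C:6](=[O:4])NO[CH2:7]1`

A ring of four reacting atoms, C6, O4, C9 and C7, carries the bond changes at the saddle point of `C[C:9]1(C)[C:6](=[O:4])NO[CH2:7]1>>C[C:9]1(C)[O:4][C:6]12NO[CH2:7]2`. The bonds that change in this step: a carbon-carbon bond forms, a carbon-oxygen bond forms, a carbon-carbon bond breaks and a carbon-oxygen double bond becomes a single bond; the members of its class, steps that start from one molecule, drawn from two public data sets and recomputed here, share this pattern. Of a structure only the changing bonds, and which of them have an atom in common, decide on membership; 10 non-hydrogen atoms is the largest member's size. In the reactant, a five-membered ring runs through C9, C6, a nitrogen, an oxygen and C7. C9 is a quaternary carbon: it bears two methyl groups and is bonded to C6 and C7. C6 is the carbonyl carbon, double-bonded to O4 and joined to the ring nitrogen, which carries one hydrogen. That nitrogen is bonded to the ring oxygen, and the ring oxygen is bonded to C7, a methylene carbon. Of the four reacting atoms, only C7 bears hydrogen, two of them. In this step C9-C7 breaks, C7-C6 forms and C9-O4 forms, while C6-O4 drops to a single bond. The product has two new rings: a three-membered ring of C9, O4 and C6, and a four-membered ring of C6, C7, the oxygen and the nitrogen. C6 is the one atom they share, and it now bears O4, C9, C7 and the nitrogen. C9 bears O4 in place of C7. In this class one molecule passes through the saddle point; its barriers here are measured from the minimum at the reactant end of the path, at B3LYP-D3(BJ)/def2-SVP, gas phase, on that level's own geometries and harmonic frequencies. Vibrations keep half a quantum each even at absolute zero: the zero-point energy; its change on the way to the saddle point goes into the barrier. -3.9 kcal/mol: that is the correction of this step, whose barrier is 97.1 kcal/mol in electronic energy and 93.2 kcal/mol with zero-point energy. 118 steps counted for the class: a median correction of -2.3 kcal/mol, four in five between -3.8 kcal/mol and -1.5 kcal/mol; this step's correction lies under that range. For a further step of the class: its electronic barrier less 2.3 kcal/mol, margin 1.5 kcal/mol: enough in at least four of five counted steps. Applied here the rule yields 94.8 kcal/mol, the calculation 93.2 kcal/mol; that leaves 1.6 kcal/mol, which is outside the margin.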